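How close can somebody come to this step's barrier and transition state with nothing but the drawn structures in hand?

Begin with what the forecaster could see, and what it could not. It had the two structures, the bonds that change, the level and the medium. What it lacked was any number from the calculation. So let us look at the same drawing, take the forecast first, and then go through the calculated results one item at a time.

The reaction as drawn is `Cc1ccc([C:9](=[O:5])[SiH3:6])cc1>>Cc1ccc([C:9][O:5][SiH3:6])cc1`. As drawn, from left to right, this step is a 1,2-shift of silicon from carbon to oxygen in an acylsilane. Read the left side with patience: C9 carries a ring with a methyl group opposite, a double bond to O5, and the silyl group through Si6. On the right side, Si6 sits on O5, and C9 is left with the ring and a single bond to O5. So Si6-O5 forms, Si6-C9 breaks, and C9-O5 drops to a single bond.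

Now the forecaster's reasoning. The forecaster pictured one concerted transition state in which Si6 would be bonded to C9 and O5 at once. The forecaster reasoned that silicon's strong preference for oxygen over carbon would make the shift accessible. It reasoned that the carbene centre at C9 would be a high-energy species, so the step should cost energy. It expected a transition state resembling the product, with the silicon-oxygen bond largely formed and the silicon-carbon bond well stretched. The silicon-oxygen distance should be somewhat longer than a normal single bond, and the silicon-carbon distance should be clearly stretched. The barrier should reflect the energy cost of the step plus the cost of the bridging geometry. The forecaster concluded that the transition state would be late.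

With that in mind, we can turn to the calculation, and to energy before anything else. Energies are given in electronic energy at ωB97M-V/def2-TZVP//B3LYP-D3(BJ)/def2-SVP in the gas phase, unless something else is named, and a barrier is counted from the reactant at its lowest located minimum. The two ends of the step are separated by a reaction energy of 26.0 kcal/mol in electronic energy between the separate, relaxed molecules of the two sides at ωB97M-V/def2-TZVP//B3LYP-D3(BJ)/def2-SVP in the gas phase. The climb itself comes out as a barrier in electronic energy above the reactant at its lowest located minimum at ωB97M-V/def2-TZVP//B3LYP-D3(BJ)/def2-SVP in the gas phase that comes to 27.9 kcal/mol. The blind forecast of 29.0 kcal/mol for the barrier in electronic energy above the reactant at its lowest located minimum at ωB97M-V/def2-TZVP//B3LYP-D3(BJ)/def2-SVP in the gas phase came out 1.1 kcal/mol too high, which counts as a hit.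

Next, take the bond that forms. The path ends with an Si6-O5 distance of 1.72 Å at the product end of the path, and the optimised saddle point has an Si6-O5 distance of 1.81 Å at the transition state. The forecast of 1.85 Å for Si6-O5 came out 0.04 Å too long, which counts as a hit.

The bond that breaks comes next. It opens with an Si6-C9 distance of 1.95 Å at the reactant end of the path and reaches an Si6-C9 distance of 2.06 Å at the transition state. The forecast of 2.35 Å for Si6-C9 came out 0.29 Å too long.

What motion carries the molecule over the saddle point? The calculation locates it with a single imaginary frequency of 110i cm-1. Along that mode, Si6-O5 makes up 23% of the stretching of the two forming and breaking bonds in the imaginary mode, and Si6-C9 makes up 77% of the stretching of the two forming and breaking bonds in the imaginary mode.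

Now we can look at the electrons, and the bond orders are of Wiberg's kind, in the IAO basis and the charges are IAO charges, at B3LYP-D3(BJ)/def2-SVP. The three reacting atoms start as Si6 with a charge of 0.54 e at the reactant end of the path, C9 with a charge of 0.13 e and O5 with a charge of -0.39 e. Next come Si6 with a charge of 0.81 e at the transition state, C9 with a charge of 0.02 e and O5 with a charge of -0.49 e. The computed bonding at that point shows a bond order of 0.48 for Si6-O5, a bond order of 0.47 for Si6-C9 and a bond order of 1.49 for C9-O5.

How far have the two bonds come? Si6-O5 has covered 67% of the way to its product bond order, while Si6-C9 has covered 53% of the way to its product bond order. On average the two forming and breaking bonds stand at 60% of their change in bond order. The blind forecast that the transition state would be late does not hold: the saddle point is central.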